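Two new bonds have to be made in `Cl[C:1]1=[CH:4][CH:9]=[CH:7]C1.CCC(=O)/[CH:6]=[CH:3]\C>>CCC(=O)[C@@H:6]1[C@@:1]2(Cl)C[C@H:7]([CH:9]=[CH:4]2)[C@@H:3]1C`: C1-C6 and C7-C3. As drawn, no link between two atoms is lost outright: C1-C4, C9-C7 and C6-C3 each drop to a single bond, while C4-C9 rises to a double bond. In the five-membered ring of `Cl[C:1]1=[CH:4][CH:9]=[CH:7]C1`, C1 bears the chlorine atom, and a methylene group links C7 back to C1. In `C/[CH:3]=[CH:6]\C(=O)CC`, C6 bears the propanoyl group and C3 the methyl group. The atoms C1, C4, C9, C7, C3 and C6 make up the new ring of six atoms in `CCC(=O)[C@H]1[C@@H](C)[C@H]2C=C[C@]1(Cl)C2`.

As drawn, from left to right, this step is a Diels-Alder reaction.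

The saddle point and the minima on both sides were optimised at B3LYP-D3(BJ)/def2-SVP, and every other level named here is a single point on those geometries. At the saddle point the reacting atoms form a ring of six atoms; the arrangement is endo, with the propanoyl group as the reference, and s-cis at the carbonyl group on C6. How high is the barrier to this structure, and how much energy does the whole step release? Which numbers does each further level assign to the same stationary points, and how far do they differ?

For the energies that come next, the level is B3LYP-D3(BJ)/def2-SVP in the gas phase, the energies are given in electronic energy and a barrier is counted from the separated molecules, unless something else is named. The separated molecules reach the saddle point over a 7.5 kcal/mol barrier at B3LYP-D3(BJ)/def2-SVP in the gas phase, in electronic energy, above the separated molecules. The step as a whole comes out with a reaction energy of -26.5 kcal/mol at B3LYP-D3(BJ)/def2-SVP in the gas phase, in electronic energy, between the separate, relaxed molecules of the two sides.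

Now the same structures go through a first set of single points. The saddle point now stands behind a 10.9 kcal/mol barrier at M06-2X/6-311+G(d,p)//B3LYP-D3(BJ)/def2-SVP in the gas phase, in electronic energy, above the separated molecules. From B3LYP-D3(BJ)/def2-SVP to M06-2X/6-311+G(d,p)//B3LYP-D3(BJ)/def2-SVP the barrier, counted from the separated molecules, rises by 3.4 kcal/mol; both barriers are in electronic energy in the gas phase. Between reactants and product stands a reaction energy of -29.7 kcal/mol at M06-2X/6-311+G(d,p)//B3LYP-D3(BJ)/def2-SVP in the gas phase, in electronic energy, between the separate, relaxed molecules of the two sides.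

One further set of single points on those structures remains. What does the saddle point cost there? The calculation arrives at an 11.8 kcal/mol barrier at ωB97X-D/def2-SVP//B3LYP-D3(BJ)/def2-SVP in the gas phase, in electronic energy, above the separated molecules. From B3LYP-D3(BJ)/def2-SVP to ωB97X-D/def2-SVP//B3LYP-D3(BJ)/def2-SVP the barrier, counted from the separated molecules, rises by 4.3 kcal/mol; both barriers are in electronic energy in the gas phase. Across the whole step, the final entry is a reaction energy of -33.0 kcal/mol at ωB97X-D/def2-SVP//B3LYP-D3(BJ)/def2-SVP in the gas phase, in electronic energy, between the separate, relaxed molecules of the two sides.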